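A student asks: when this ylide meets the chlorinated alkyne, which end goes to which end, and what does the calculation say about the two ways round?

Let us begin with the drawings. One partner is the azomethine ylide `C/[N+:2]([CH2-:7])=[CH:6]/c1ccc(F)cc1`. N2 carries a methyl group and stands between the two carbon ends. C7 is a bare methylene end, and C6 bears one hydrogen and the fluorophenyl ring. The other partner is the alkyne `Cl[C:8]#[CH:3]`, where C8 carries the chlorine and C3 carries a hydrogen.

The two carbon ends of the ylide must each bond to one alkyne carbon, and there are two ways to pair them. In the substituted carbon at unsubstituted carbon path, `C/[N+:2]([CH2-:7])=[CH:6]/c1ccc(F)cc1.Cl[C:8]#[CH:3]>>C[N:2]1[CH2:7][C:8](Cl)=[CH:3][C@H:6]1c1ccc(F)cc1`, C6-C3 forms and C7-C8 forms. In the substituted carbon at substituted carbon path, `C/[N+:2]([CH2-:7])=[CH:6]/c1ccc(F)cc1.Cl[C:8]#[CH:3]>>C[N:2]1[CH2:7][CH:3]=[C:8](Cl)[C@H:6]1c1ccc(F)cc1`, C6-C8 forms and C7-C3 forms. Each product is a ring of five atoms with N2 in it. The two products differ in where the chlorine sits: beside the methylene carbon C7 in `C[N:2]1[CH2:7][C:8](Cl)=[CH:3][C@H:6]1c1ccc(F)cc1`, beside the aryl-bearing C6 in `CN1CC=C(Cl)[C@H]1c1ccc(F)cc1`.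

What would one expect from these structures? The forecaster reasoned that the ylide would be the electron-rich partner. It reasoned that the aryl ring on C6 would drain density into its own system, and that C7 would then be the more nucleophilic end. The forecaster thought that chlorine would push the empty orbital of the alkyne toward C3. The forecaster expected that C7 meeting C3 would be the strongest interaction, and that C6 would close onto C8. It judged that the contact between C6 and the chlorine-bearing C8 would still be slight when the barrier was crossed. The forecaster expected that the substituted carbon at substituted carbon path would have the lower barrier.

Energies are given in electronic energy at ωB97M-V/def2-TZVP//B3LYP-D3(BJ)/def2-SVP in the gas phase and a barrier is counted from the separated molecules, unless something else is named. The blind forecast that the substituted carbon at substituted carbon path would have the lower barrier does not hold: the barrier in electronic energy above the separated molecules at ωB97M-V/def2-TZVP//B3LYP-D3(BJ)/def2-SVP in the gas phase on the substituted carbon at substituted carbon path, 1.0 kcal/mol, and that on the substituted carbon at unsubstituted carbon path, 1.2 kcal/mol, are about the same.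

To follow each path to its transition state we need one convention: bond orders are Wiberg bond orders in the IAO basis and charges are IAO charges, at B3LYP-D3(BJ)/def2-SVP. At each transition state the reacting atoms form a ring of five atoms. Look at the pairing of C7 with C8: C7-C8 at the transition state of the substituted carbon at unsubstituted carbon path, 2.43 Å, is shorter than C6-C3, 2.63 Å. As for progress along these two bonds, C7-C8 and C6-C3 are about equally far along at the transition state of the substituted carbon at unsubstituted carbon path. The other pairing has its own two distances: C6-C8 at the transition state of the substituted carbon at substituted carbon path, 2.55 Å, is longer than C7-C3, 2.51 Å. At the transition state of the substituted carbon at substituted carbon path, C7-C3 and C6-C8 are about equally far along.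

And where along the paths do these saddle points stand? The transition state is early in both paths. What of the two carbon ends of the ylide at those points? The two paths are about the same in the charge on C6 and the charge on C7, all at the transition state.

Now put the two barriers side by side: the barrier in electronic energy above the separated molecules at ωB97M-V/def2-TZVP//B3LYP-D3(BJ)/def2-SVP in the gas phase of the substituted carbon at unsubstituted carbon path and that of the substituted carbon at substituted carbon path lie 0.2 kcal/mol apart, which counts as about the same. The substituted carbon at substituted carbon path and the substituted carbon at unsubstituted carbon path lie too close to name a winner.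

As for the two ring products, the reaction energy in electronic energy between the separate, relaxed molecules of the two sides at ωB97M-V/def2-TZVP//B3LYP-D3(BJ)/def2-SVP in the gas phase on the substituted carbon at substituted carbon path, -94.0 kcal/mol, and that on the substituted carbon at unsubstituted carbon path, -93.7 kcal/mol, are about the same. The method that produced the geometries supplies a second pair of barriers: the barrier in electronic energy above the separated molecules at B3LYP-D3(BJ)/def2-SVP in the gas phase on the substituted carbon at substituted carbon path, -1.3 kcal/mol, and that on the substituted carbon at unsubstituted carbon path, -0.7 kcal/mol, are about the same.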